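`O[c:2]1[n:7][nH][c:6](O)[cH:5]1`

Student: What does a second hydroxy group on C2 do to the barrier of this ring closure?

Let us begin with the structures as drawn. The hydroxy member reacts as `O[c:2]1[n:7][nH][c:6](O)[cH:5]1>>O[C:2]1=[CH:5][C:6]2(O)N[N:7]12`, the hydrogen member as `O[c:6]1[nH][n:7][cH:2][cH:5]1>>O[C:6]12N[N:7]1[CH:2]=[CH:5]2`. In both, C6 bears a hydroxy group, and the new bond C6-N7 forms across the five-membered ring. At the transition state, C6 and N7 make a ring of three with the NH nitrogen between them, while the reacting atoms C2, C5, C6 and N7 make the larger ring fused to it. The one position that varies is C2. It is bonded to N7 on one side and to C5 on the other, so the varied group sits next to an atom that receives the new bond. In `O[c:2]1[cH:5][c:6](O)[nH][n:7]1` C2 carries a hydroxy group, and in `Oc1ccn[nH]1` it carries a hydrogen.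

What would one say from the structures alone? The forecaster reasoned that oxygen on C2 would push electron density toward N7 and make that nitrogen a better nucleophile toward C6. It reasoned further that the hydroxy group would stabilize the enol-type fragment emerging between C2 and C5. The forecaster thought that the same group would also stabilize the flat starting ring, which should pull the other way. The net effect was expected to be a slightly easier reaction for the hydroxy member.

Now we need energies, and a convention comes with them: energies are given in electronic energy at ωB97M-V/def2-TZVP//B3LYP-D3(BJ)/def2-SVP in the gas phase, unless something else is named, and a barrier is counted from the minimum at the reactant end of the path. On the order of the two barriers, the blind forecast that the hydroxy member would have the lower barrier holds: the barrier in electronic energy above the minimum at the reactant end of the path at ωB97M-V/def2-TZVP//B3LYP-D3(BJ)/def2-SVP in the gas phase for the hydroxy member, 82.5 kcal/mol, is lower than that for the hydrogen member, 91.6 kcal/mol. From one member to the other, the calculation gives that the barrier in electronic energy above the minimum at the reactant end of the path at ωB97M-V/def2-TZVP//B3LYP-D3(BJ)/def2-SVP in the gas phase of the hydroxy member lies 9.1 kcal/mol below that of the hydrogen member. On the size of that gap, the blind forecast of 2.0 kcal/mol for the gap by which the hydroxy member would lie below the other, both barriers taken in electronic energy above the minimum at the reactant end of the path at ωB97M-V/def2-TZVP//B3LYP-D3(BJ)/def2-SVP in the gas phase, came out 7.1 kcal/mol too small.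

Next, look at the two transition states side by side. A word on terms: by bond order is meant the Wiberg bond order in the IAO basis, at B3LYP-D3(BJ)/def2-SVP. For the forming bond, the calculation gives that the two members are about the same in the C6-N7 distance and the share of its change in bond order that C6-N7 has made, all at the transition state. As for the place on the path, the transition state is central in both members.

Where does the step end? According to the calculation, the reaction energy in electronic energy between the minima at the two ends of the path at ωB97M-V/def2-TZVP//B3LYP-D3(BJ)/def2-SVP in the gas phase for the hydrogen member, 77.2 kcal/mol, is higher than that for the hydroxy member, 73.4 kcal/mol.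

You may also ask how the climbs look at the level of the geometries themselves. There the calculation gives a barrier of 87.8 kcal/mol in electronic energy above the minimum at the reactant end of the path at B3LYP-D3(BJ)/def2-SVP in the gas phase for the hydroxy member. Beside it stands a barrier of 97.0 kcal/mol in electronic energy above the minimum at the reactant end of the path at B3LYP-D3(BJ)/def2-SVP in the gas phase for the hydrogen member.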